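Which bonds have to be made and broken in `CC(C)(C)[C@@H:3]([F:1])[CH2:9][SiH3:4]>>CC(C)(C)[CH:3]=[CH2:9].[F:1][SiH3:4]`, and what does the barrier of this one step come to?

As drawn, from left to right, this step is a four-centre beta-elimination of a 2-substituted ethylsilane.

Two bonds must break, Si4-C9 and C3-F1, and one must form, Si4-F1, while C9-C3 rises to a double bond. The left side holds one neutral molecule, `CC(C)(C)[C@@H:3]([F:1])[CH2:9][SiH3:4]`. Three of these four bonds lie along a single chain of atoms, F1 to C3, C3 to C9 and C9 to Si4, and the fourth, Si4-F1, joins the two ends of that chain. The fluorine and the silyl group therefore stand on neighbouring carbons.

C3 is the stereocentre of the molecule: it carries F1, one hydrogen, C9 and a tert-butyl group. The central carbon of that group bears three methyl groups, and none of its bonds changes in this step. C9 is a methylene carbon, with two hydrogens beside its bonds to C3 and Si4. Si4 carries three hydrogens in addition to C9. F1 has one bond, the one to C3. Every hydrogen stays on the atom that holds it on the left, and no atom bears a formal charge on either side.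

The right side holds two molecules. The alkene `[CH2:9]=[CH:3]C(C)(C)C` is new by its double bond: C3 now bears the tert-butyl group, one hydrogen and the double bond to C9, a methylene end, and the stereocentre at C3 is gone. In `[F:1][SiH3:4]` the new bond is Si4-F1, and silicon bears fluorine and three hydrogens.

Both barriers count from the reactant at its lowest located minimum, at B3LYP-D3(BJ)/def2-SVP, with geometries and harmonic frequencies of that level, as an ideal gas at 298.15 K and 1 atm; in this class one molecule passes through the saddle point. The Gibbs free energy of activation is the electronic barrier plus the changes in zero-point energy and thermal enthalpy, plus the entropy term, which is minus the temperature times the change in entropy. This reaction's barrier: 32.2 kcal/mol in electronic energy, 31.2 kcal/mol in free energy; the correction is -1.0 kcal/mol. 78 reactions counted for the class: a median correction of -1.4 kcal/mol, four in five between -2.1 kcal/mol and -1.0 kcal/mol; here it lies at the upper end of that range. Taking 1.4 kcal/mol off the electronic barrier of each of these reactions gave the one in free energy to within 0.7 kcal/mol in at least four cases in five: the margin to keep. Here: 32.2 kcal/mol less 1.4 kcal/mol leaves 30.8 kcal/mol, against 31.2 kcal/mol computed: 0.4 kcal/mol apart, inside the margin.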